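Two bonds concern us in `C[S:7]Cc1cccc(Cl)c1.C[CH:2](C)[Cl:6]>>C[S@+:7](Cc1cccc(Cl)c1)[CH:2](C)C.[Cl-:6]`: S7-C2 forms and C2-Cl6 breaks. The step drawn here, read from left to right, is a bimolecular alkylation of a sulfide by an alkyl halide to a sulfonium salt. Let us read the left side of the board. S7 is a neutral sulfur with two carbon neighbours, a methyl group and the methylene of a benzyl group whose ring bears a chlorine. C2 carries two methyl groups, one hydrogen and Cl6. On the right, S7 has three carbon neighbours and a formal positive charge, and Cl6 stands alone as a chloride ion with a formal negative charge. So two neutral molecules enter, and a cation and an anion leave.

Between these two ends lies a saddle point, and that is what we want to talk about. When we say "the barrier" of this step, which number do we mean? How high is it, how far does the number move when we change the level on the same structures, and what does the surrounding medium do to it? We begin by fixing our terms. Energies are given in electronic energy at ωB97M-V/def2-TZVP//B3LYP-D3(BJ)/ma-def2-SVP (with p functions on hydrogen) in a conductor-like polarizable continuum model of acetonitrile, unless something else is named, and a barrier is counted from the separated molecules; the geometries were optimised in that medium too. For our saddle point the calculation finds a barrier of 23.5 kcal/mol in electronic energy above the separated molecules at ωB97M-V/def2-TZVP//B3LYP-D3(BJ)/ma-def2-SVP (with p functions on hydrogen) in a conductor-like polarizable continuum model of acetonitrile.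

Now we hold the structures still and change only the method behind the energy. The barrier in electronic energy above the separated molecules in a conductor-like polarizable continuum model of acetonitrile, always with the saddle point and the minima on both sides as optimised at B3LYP-D3(BJ)/ma-def2-SVP (with p functions on hydrogen), comes to 13.8 kcal/mol at B3LYP-D3(BJ)/ma-def2-SVP (with p functions on hydrogen), 17.0 kcal/mol at B3LYP-D3(BJ)/def2-TZVP, 21.4 kcal/mol at PBE0-D3(BJ)/def2-TZVP and 23.5 kcal/mol at ωB97M-V/def2-TZVP. That puts four numbers on the board for one saddle point.

Next we ask what the surrounding medium is worth, and we take three media in turn. Going from the gas phase to a conductor-like polarizable continuum model of dichloromethane at B3LYP-D3(BJ)/ma-def2-SVP (with p functions on hydrogen), both on the geometries optimised in a conductor-like polarizable continuum model of acetonitrile, in electronic energy, lowers the barrier, counted from the separated molecules, by 10.5 kcal/mol. For the second medium, going from the gas phase to a conductor-like polarizable continuum model of acetonitrile at B3LYP-D3(BJ)/ma-def2-SVP (with p functions on hydrogen), both on the geometries optimised in a conductor-like polarizable continuum model of acetonitrile, in electronic energy, lowers the barrier, counted from the separated molecules, by 11.9 kcal/mol. For the third, going from the gas phase to a conductor-like polarizable continuum model of water at B3LYP-D3(BJ)/ma-def2-SVP (with p functions on hydrogen), both on the geometries optimised in a conductor-like polarizable continuum model of acetonitrile, in electronic energy, lowers the barrier, counted from the separated molecules, by 12.1 kcal/mol.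

Where does the step lead? The path ends with a -7.2 kcal/mol reaction energy in electronic energy between the minima at the two ends of the path at B3LYP-D3(BJ)/ma-def2-SVP (with p functions on hydrogen) in a conductor-like polarizable continuum model of acetonitrile. The same path shows a -3.5 kcal/mol reaction energy in electronic energy between the minima at the two ends of the path at ωB97M-V/def2-TZVP//B3LYP-D3(BJ)/ma-def2-SVP (with p functions on hydrogen) in a conductor-like polarizable continuum model of acetonitrile.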